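Bonds to make and break in `C[C@H:1]1[CH:5]=[C:8](C(=O)C(F)(F)F)[CH2:4][S:6]1(=O)=O>>C/[CH:1]=[CH:5]/[C:8](C(=O)C(F)(F)F)=[CH2:4].O=[S:6]=O`: C1-S6 and C4-S6 both break. As drawn, from left to right, this step is a cheletropic loss of sulfur dioxide from a 3-sulfolene to a diene.

The reactant, `C[C@H:1]1[CH:5]=[C:8](C(=O)C(F)(F)F)[CH2:4][S:6]1(=O)=O`, is a five-membered ring of S6, C1, C5, C8 and C4, and the two sulfur-carbon bonds that are lost are the ones holding S6 in that ring. S6 carries two oxygens, each doubly bonded, and has only carbon neighbours besides them: C1 on one side, C4 on the other. C1 is a stereocentre as drawn; beyond its ring bonds it bears a methyl group and one hydrogen. C4 is a ring methylene with two hydrogens. C5 bears one hydrogen and is joined to C8 by the ring's double bond. C8 has no hydrogen; it carries the substituent, a ketone carbonyl bonded on its other side to a trifluoromethyl group. That carbonyl and the trifluoromethyl group have no bond on the list of changes.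

No new bond joins atoms that were apart in the reactant. The change among the carbons is one of bond order along the chain of C1, C5, C8 and C4: C1-C5 rises to a double bond, C8-C4 rises to a double bond, and C5-C8 drops to a single bond.

S6 leaves with its two oxygens as `O=S=O`, taking no carbon along. The diene `[CH2:4]=[C:8](/[CH:5]=[CH:1]/C)C(=O)C(F)(F)F` is open-chain: C1 now bears its methyl group and hydrogen on a double bond drawn E and is no stereocentre any more, and C4 is a terminal methylene.

Gas phase, electronic energies, barriers from the reactant at its lowest located minimum; the geometries come from B3LYP-D3(BJ)/def2-SVP. +13.7 kcal/mol: by so much this step's barrier moves from B3LYP-D3(BJ)/def2-SVP, 19.4 kcal/mol, to ωB97M-V/def2-TZVP, 33.1 kcal/mol. For that change the class's median is +14.2 kcal/mol over 477 steps computed alike; eight of ten lie between +13.2 kcal/mol and +15.4 kcal/mol; this step lies inside that span. For a next step of this class computed alike: add the class's median to the barrier at B3LYP-D3(BJ)/def2-SVP and allow for 1.2 kcal/mol: so near the sum came to the barrier at ωB97M-V/def2-TZVP in eight of ten or more of these steps. Tried on this step: 33.6 kcal/mol expected, 33.1 kcal/mol found at ωB97M-V/def2-TZVP: off by 0.5 kcal/mol, inside the allowance.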